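What can be vouched for before any energy is known? Only what is drawn, so start there: `COC(=O)[C:9](C)=[N+:2]=[N-:4].FC(F)(F)[C:6]#[N:8]>>COC(=O)[C@:9]1(C)[N:2]=[N:4][N:8]=[C:6]1C(F)(F)F`. C9, the diazo carbon, carries a methyl group and the ester group. N2 stands next to it, and N4 is the end of the chain. In the other molecule, C6 carries the trifluoromethyl group and N8 is the cyano nitrogen. The step drawn here, read from left to right, is a 1,3-dipolar cycloaddition of a diazo compound to a cyano group. Two bonds form, C9-C6 and N4-N8, while C9-N2 drops to a single bond and C6-N8 drops from a triple to a double bond. C9 ends up bonded to the methyl group, the ester group, N2 and C6.

The drawing stops there, and three questions stay open. How high is the saddle point between the two sides? How do the two sides stand against each other? And how far do those numbers differ from one level to the next?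

The ground has to be named first. The saddle point and the minima on both sides were optimised at B3LYP-D3(BJ)/def2-SVP, and at that saddle point the reacting atoms form a ring of five atoms. Every other level here is a single point on those same structures. Unless something else is named, barriers are counted from the separated molecules and given in electronic energy, in the gas phase, at B3LYP-D3(BJ)/def2-SVP.

How high is the step at the geometry's own level? The calculation gives a barrier that comes to 11.8 kcal/mol above the separated molecules, in electronic energy at B3LYP-D3(BJ)/def2-SVP in the gas phase. The two sides, set against each other, show a -11.4 kcal/mol reaction energy between the separate, relaxed molecules of the two sides, in electronic energy at B3LYP-D3(BJ)/def2-SVP in the gas phase.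

Can one level be trusted to speak for the rest? A sceptic asks a second one. On the same structures comes a barrier that comes to 15.0 kcal/mol above the separated molecules, in electronic energy at M06-2X/6-311+G(d,p)//B3LYP-D3(BJ)/def2-SVP in the gas phase. These structures also yield a -12.8 kcal/mol reaction energy between the separate, relaxed molecules of the two sides, in electronic energy at M06-2X/6-311+G(d,p)//B3LYP-D3(BJ)/def2-SVP in the gas phase. What is the shift against the geometry's own level? In electronic energy in the gas phase, the change from B3LYP-D3(BJ)/def2-SVP to M06-2X/6-311+G(d,p)//B3LYP-D3(BJ)/def2-SVP raises the barrier, counted from the separated molecules, by 3.2 kcal/mol.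

One more level remains to be asked. Its answer for the saddle point is a barrier that comes to 15.1 kcal/mol above the separated molecules, in electronic energy at PBE0-D3(BJ)/def2-TZVP//B3LYP-D3(BJ)/def2-SVP in the gas phase. Its companion for the two sides is a -15.2 kcal/mol reaction energy between the separate, relaxed molecules of the two sides, in electronic energy at PBE0-D3(BJ)/def2-TZVP//B3LYP-D3(BJ)/def2-SVP in the gas phase. And the shift for this last one? In electronic energy in the gas phase, the change from B3LYP-D3(BJ)/def2-SVP to PBE0-D3(BJ)/def2-TZVP//B3LYP-D3(BJ)/def2-SVP raises the barrier, counted from the separated molecules, by 3.3 kcal/mol.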